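Take the reaction as drawn, and look at what sits on each carbon that will change its bonds: `CC(=O)OC[C:7]1=[CH:5][CH:3]=[CH:9][C@@H:4]1[SiH3:6]>>CC(=O)OC[C@@:7]1([SiH3:6])[CH:5]=[CH:3][CH:9]=[CH:4]1`.

What does C4 carry? It carries the silyl group, through Si6, and one hydrogen, and it is drawn with a defined configuration. Of the ring carbons in the reactant, C4 is the one with four single bonds. And its ring neighbour C7? C7 has no hydrogen. It carries a methylene group, and that methylene is bonded to the oxygen of an acetate ester. The ring has five carbons, in the order C7, C5, C3, C9, C4, and it closes through the bond between C4 and C7. The two double bonds of the reactant are C7-C5 and C3-C9.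

The step drawn here, read from left to right, is a [1,5]-sigmatropic shift of a silyl group around a cyclopentadiene ring.

So which bonds change? Start at silicon. Si6-C4 breaks, and Si6-C7 forms. Silicon therefore ends on the ring carbon that carries the side chain. What about the ring itself? Each of its four carbon-carbon bonds between C7 and C4, counted through C5, C3 and C9, takes part in the change, and they alternate. C7-C5 drops to a single bond, C5-C3 rises to a double bond, C3-C9 drops to a single bond, and C4-C9 rises to a double bond. And the side chain? The acetate ester and its methylene stay as drawn, and C5, C3 and C9 each keep their hydrogen.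

What is new in the product, `CC(=O)OC[C:7]1([SiH3:6])[CH:5]=[CH:3][CH:9]=[CH:4]1`? C7 now bears both the silyl group and the methylene of the ester, and C4 bears its hydrogen alone.

Gas phase, electronic energies, barriers from the reactant at its lowest located minimum; the geometries come from B3LYP-D3(BJ)/def2-SVP.

From B3LYP/def2-SVP to B3LYP-D3(BJ)/def2-SVP this step's barrier goes from 17.3 kcal/mol to 16.6 kcal/mol: by -0.7 kcal/mol.

Of its class 212 steps are computed alike: for them that move has a median of -0.4 kcal/mol, and eight of ten lie between -1.1 kcal/mol and +0.4 kcal/mol: this step lies inside that span.

Between B3LYP/def2-SVP and B3LYP-D3(BJ)/def2-SVP the class's median move is small, -0.4 kcal/mol: on a next step of this class computed alike it is the allowance that counts: 0.8 kcal/mol around the barrier at B3LYP/def2-SVP with the median added, as in eight of ten or more of these steps.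

This step's own sum, 16.9 kcal/mol, misses its barrier at B3LYP-D3(BJ)/def2-SVP by 0.3 kcal/mol: within the allowance.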